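Student: Which bonds change in `[H]/N=[C:4](\[O:6]C)[CH:5](C)[C:2]#C>>C[CH:5]=[C:4]=N.C#[C:2][O:6]C`, and how high is the barrier of this step?

Tutor: O6-C2 has to be made, while C5-C2 and C4-O6 have to be broken. The steps classed with this one are steps that start from one molecule, taken from two public data sets and computed anew; they share one pattern of bonds with it: a carbon-oxygen bond forms, a carbon-carbon bond breaks, a carbon-oxygen bond breaks and a carbon-carbon single bond becomes a double bond. In the steps of one class the same bonds change and the same ones share an atom; the members have at most 10 non-hydrogen atoms. The single reactant is `[H]/N=[C:4](\[O:6]C)[CH:5](C)[C:2]#C`, an open chain of eight non-hydrogen atoms with no ring as drawn. C4 carries a double bond to a nitrogen bearing one hydrogen, a single bond to O6 of the methoxy group, and a single bond to C5. C5 carries one hydrogen, a methyl group and C2, which is the inner carbon of an ethynyl group whose other carbon bears one hydrogen. The reacting atoms are C2, C5, C4 and O6, and at the saddle point they form a ring of four atoms. One molecule gives two. The first product is the ether `C#[C:2][O:6]C`, methoxyethyne, in which O6 bears its methyl group and the ethynyl carbon C2. The second product is the ketenimine `C[CH:5]=[C:4]=N`. In it, C5-C4 rises to a double bond, and C4 now bears two double bonds, one to C5 and one to the nitrogen.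

B3LYP-D3(BJ)/def2-SVP, gas phase, for energies, geometries and harmonic frequencies alike; in this class one molecule passes through the saddle point, and both barriers count from the minimum at the reactant end of the path. No vibration is ever at rest; what all of them keep at absolute zero is the zero-point energy, and its change enters the barrier. This step has an electronic barrier of 82.4 kcal/mol; with zero-point energy it stands at 78.9 kcal/mol: a correction of -3.5 kcal/mol. In the 325 steps counted for this class the median correction is -3.1 kcal/mol, four in five from -4.3 kcal/mol to -2.0 kcal/mol; this step's correction lies inside that range. Taking 3.1 kcal/mol off the electronic barrier of each of these steps gave the one with zero-point energy to within 1.2 kcal/mol in at least four cases in five: the margin to keep. Here: 79.3 kcal/mol with the median correction, 78.9 kcal/mol by the calculation: 0.4 kcal/mol apart, inside the margin.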